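Acetyl and methyl groups sit next to the reacting atoms in `C/[N+:5]([CH2-:7])=[CH:3]/[C:1](C)=O.C[CH:2]=[CH2:4]>>C[N:5]1[CH2:7][C@@H:2](C)[CH2:4][C@H:3]1[C:1](C)=O`. As drawn, from left to right, this step is a 1,3-dipolar cycloaddition of an azomethine ylide to an alkene. In the azomethine ylide `[CH2-:7]/[N+:5](C)=[CH:3]\[C:1](C)=O`, N5 carries a methyl group and a formal positive charge. It is double-bonded to C3, which bears one hydrogen and the acetyl group through its carbonyl carbon C1, and singly bonded to C7, a methylene end with a formal negative charge. The alkene `[CH2:4]=[CH:2]C` is propene: C2 bears a methyl group and one hydrogen, and C4 is the unsubstituted methylene end. Two bonds form: C3-C4 and C7-C2. The C4-C2 double bond drops to a single bond. The carbon-nitrogen double bond of the ylide is drawn single in the product, and both formal charges are gone. The product `C[C:1](=O)[C@@H:3]1[CH2:4][C@H:2](C)[CH2:7][N:5]1C` has a new five-membered ring of N5, C7, C2, C4 and C3, in which C3 bears the acetyl group and C2 the methyl group, both drawn as stereocentres. Counted from the separated molecules: electronic energies, gas phase, geometries from B3LYP-D3(BJ)/def2-SVP throughout. 2.0 kcal/mol at B3LYP-D3(BJ)/def2-SVP, 5.7 kcal/mol at B3LYP-D3(BJ)/def2-TZVP: this step's barrier moves by +3.7 kcal/mol between the two. Computed alike, 170 steps of its class show a median move of +3.6 kcal/mol; eight of ten moves range from +2.7 kcal/mol to +4.7 kcal/mol: this step lies inside that span. The B3LYP-D3(BJ)/def2-TZVP barrier of a next step computed alike is estimated from its B3LYP-D3(BJ)/def2-SVP barrier by adding the class's median, and 1.1 kcal/mol is the allowance: in eight of ten cases or more a counted step stayed within the allowance. With no median added, this step's two barriers, 2.0 kcal/mol and 5.7 kcal/mol, are 3.7 kcal/mol apart; once the median is added the distance is 0.1 kcal/mol (the sum: 5.6 kcal/mol): within the allowance. The 170 steps counted include this step.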